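A: Given `C([CH:8]=[CH2:3])Oc1[c:7]c(c2c(Oc3c(OC2=O)c(C)c2COC(=O)c2c3O)c1CO)C>>c12c(c3c(Oc4c(c5[c:7]([C@@H:8]([CH2:3])CO5)c(c4C(O3)=O)C)CO)c(O)c2C(=O)OC1)C`, how close do C7 and C8 stand at the saddle point, and what does reaching it cost?

B: Begin with the drawing. Which bonds change?

A: C7 is the aryl carbon that bears no substituent and carries the unpaired electron. C8 is the inner carbon of the allyl double bond, and C3 is its terminal methylene. C8-C7 forms. C3-C8 drops to a single bond, and in the product the unpaired electron stands on C3. The drawn structures show no broken bond.

B: What sits around the reacting atoms?

A: One ring neighbour of C7 bears the oxygen that holds the allyl group, and the other bears a methyl group. A methylene joins C8 to that oxygen, so the new bond closes a ring.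

A: In kind, the step is a closure of a five-membered ring by an aryl radical onto an allyl group.

B: Then the open questions. How long is the forming bond at the transition state, and has the double bond stretched there?

A: The optimised transition state has C8-C7 at 2.33 Å at the saddle point and C3-C8 at 1.34 Å at the saddle.

B: And on the two sides of the step?

A: The allyl double bond shows C3-C8 of length 1.32 Å at the reactant end of the path. The two bonds around C8 show C8-C7 measuring 1.52 Å at the product end of the path and C3-C8 at 1.48 Å at the product end.

B: How high is the climb, then?

A: Energies and structures come from OrbMol v2, a neural network potential. For the energies, the scale is gas-phase free energy (298 K, 1 atm, Grimme's treatment of low modes), from the starting minimum. The calculation gives this step a barrier of 2.2 kcal/mol. A single initial conformer underlies the barrier.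

B: And where does it stop on the energy scale?

A: Closing the ring comes with a reaction energy of -33.6 kcal/mol, from start to end of the path. The potential stands in for ωB97M-V in def2-TZVPD.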